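Which bonds have to be made and broken in `C[C:9](C)=[S+:1][O-:5].CC(C)(C)[C:3]#[C:2]C>>CC(C)(C)[C:3]1=[C:2](C)[C:9](C)(C)[S:1][O:5]1`, and how high is the barrier to that change?

Two bonds have to be made, C9-C2 and O5-C3. On the breaking side, C9-S1 drops to a single bond and C2-C3 drops to a double bond. The step drawn here, read from left to right, is a 1,3-dipolar cycloaddition of a sulfine (a thiocarbonyl oxide) to an alkyne. Take the partners in turn. The sulfine `C[C:9](C)=[S+:1][O-:5]` has C9 doubly bonded to S1, and C9 carries two methyl groups. S1 bears a formal positive charge and is singly bonded to O5, which bears a formal negative charge. The alkyne `C[C:2]#[C:3]C(C)(C)C` has its triple bond between C2 and C3, with a methyl group on C2 and a tert-butyl group on C3. The product `C[C:2]1=[C:3](C(C)(C)C)[O:5][S:1][C:9]1(C)C` is a neutral five-membered ring of C9, S1, O5, C3 and C2. In that ring, C3 bears O5 and the tert-butyl group, C2 bears C9 and its methyl group, and C9 now has four single bonds, to C2, S1 and its two methyl groups.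

Both barriers are electronic energies in the gas phase, counted from the complex of the two partners, on geometries from B3LYP-D3(BJ)/def2-SVP. This step's barrier reads 23.2 kcal/mol at B3LYP-D3(BJ)/def2-SVP and 28.6 kcal/mol at B3LYP-D3(BJ)/def2-TZVP, a move by +5.4 kcal/mol. For that change the class's median is +4.8 kcal/mol over 50 steps computed alike; eight of ten lie between +3.8 kcal/mol and +5.7 kcal/mol; this step lies inside that span. For a next step of this class computed alike, add the class's median to its barrier at B3LYP-D3(BJ)/def2-SVP and allow 1.0 kcal/mol either way for the barrier at B3LYP-D3(BJ)/def2-TZVP: it held in eight of ten or more of these steps. Left as it stands, this step's 23.2 kcal/mol at B3LYP-D3(BJ)/def2-SVP lies 5.4 kcal/mol from its barrier at B3LYP-D3(BJ)/def2-TZVP; with the median added the sum reads 28.0 kcal/mol and misses by 0.6 kcal/mol: within the allowance. This step is itself among the 50 steps counted.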